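`C/[N:8]=[N+:1](\C)[N-:7]C(=O)C(F)(F)F.CS[C:6]#[CH:3]>>CS[C:6]1=[CH:3][N:7](C(=O)C(F)(F)F)[N:1](C)[N:8]1C`

`C/[N:8]=[N+:1](\C)[N-:7]C(=O)C(F)(F)F.C[C:6]#[CH:3]>>C[N:8]1[N:1](C)[N:7](C(=O)C(F)(F)F)[CH:3]=[C:6]1C`

Taken from left to right as drawn, the one reaction is a 1,3-dipolar cycloaddition of an azimine to an alkyne and so is the other.

One swap separates the two: the group on C6 is methylthio in the methylthio member and methyl in the methyl member. Left-hand side, each time: two separate molecules. One is the azimine `C/[N:8]=[N+:1](\C)[N-:7]C(=O)C(F)(F)F`, a chain of three nitrogens, N8, N1 and N7. N8 carries a methyl group and is double-bonded to N1; N1 carries a methyl group and the formal plus charge; N7 carries the formal minus charge and a trifluoroacetyl group. The other molecule is a terminal alkyne, `[CH:3]#[C:6]SC` in the methylthio member and `[CH:3]#[C:6]C` in the methyl member: C6 and C3 are joined by a triple bond, with a hydrogen on C3 and the varied group on C6. Right-hand side, each time: one molecule, built on a ring of five atoms, N8, N1, N7, C3 and C6. Two bonds form, N8-C6 and N7-C3, and these close the ring. N8-N1 drops to a single bond. C6-C3 is a double bond on the right-hand side, so one bond of the triple bond is gone. Both formal charges are gone as well. Note to self on position: the varied group sits directly on C6, an atom whose bonds change, on each side of each reaction. In the ring, that carbon is bonded to N8 and C3.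

Either member's reaction energy is a difference between the separate, relaxed molecules of the two sides: right-hand side less left-hand side; lower means further towards the negative; at 1.0 kcal/mol or less apart, two reaction energies are too close to call; at neither level is a structure relaxed again: reactants and products stand as optimised at B3LYP-D3(BJ)/def2-SVP; the reaction energies compared are electronic ones, for the gas phase. The methylthio member's reaction energy at B3LYP/def2-SVP amounts to -56.0 kcal/mol, the methyl member's to -54.7 kcal/mol, so that the methylthio member lies 1.3 kcal/mol lower. At B3LYP-D3(BJ)/def2-SVP, -64.6 kcal/mol is computed as the reaction energy of the methylthio member, -62.4 kcal/mol as that of the methyl member: a difference of 2.2 kcal/mol, and the methylthio member lies lower. Run the methyl member's reaction forwards and the methylthio member's backwards, on paper: the energy of that exchange is the methyl member's reaction energy less the methylthio member's. From B3LYP/def2-SVP to B3LYP-D3(BJ)/def2-SVP, -8.6 kcal/mol is the shift of the methylthio member's reaction energy and -7.7 kcal/mol that of the methyl member's: the difference goes from +1.3 kcal/mol to +2.2 kcal/mol, a change of 0.9 kcal/mol. For 570 pairs from 377 reactions of the class, a reaction energy shifts by 8.0 kcal/mol in the median, a difference by 0.4 kcal/mol (sizes only); eight in ten differences change by 0.9 kcal/mol at most; 460 pairs can be ranked at B3LYP/def2-SVP, and at B3LYP-D3(BJ)/def2-SVP the ranking is unchanged in 424, reversed in none and lost, as too close, in 36; that count includes this pair. On a further pair from this class, the difference at B3LYP/def2-SVP is kept as the estimate at B3LYP-D3(BJ)/def2-SVP, with 0.9 kcal/mol either way covering eight cases out of ten; the lower member stays the lower in 424 of 460 pairs that can be ranked; the 0.4 kcal/mol of a difference compares with 8.0 kcal/mol for a reaction energy on its own: at least double; the accuracy of either level is not what these counts test. Held against that rule, this pair's difference changes by 0.9 kcal/mol, within the rule's 0.9 kcal/mol; the ranking is the same both times: the methylthio member lies lower at B3LYP/def2-SVP and at B3LYP-D3(BJ)/def2-SVP.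

How often such an estimate holds was counted on some computed cases of the class; for further cases it may hold less often.

B3LYP-D3(BJ)/def2-SVP puts the reaction energies too low: on the same geometries ωB97M-V/def2-TZVP gives -61.3 kcal/mol for the methylthio member and -59.7 kcal/mol for the methyl member.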